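`[CH:7]#[N+:4][O-:9].C[C:6]1=[CH:8]CCC1=O>>C[C@@:6]12C(=O)CC[C@@H:8]1[O:9][N:4]=[CH:7]2`

`[CH:7]#[N+:4][O-:9].CO[C:6]1=[CH:8]CCC1=O>>CO[C@:6]12C(=O)CC[C@H:8]1[O:9][N:4]=[CH:7]2`

As drawn, from left to right, either reaction is a 1,3-dipolar cycloaddition of a nitrile oxide to an alkene.

The single change between the two structures: C6 carries a methyl group in the methyl member and a methoxy group, attached through its oxygen, in the methoxy member. Everything else in the drawings is the same, except that the products' ring systems are drawn as mirror images; the hand is arbitrary, as each reaction gives both enantiomers. One partner in both is the nitrile oxide: C7 has one hydrogen and a triple bond to N4, N4 has the formal positive charge, O9 the formal negative charge. The other partner is a cyclopentenone: a five-membered carbon ring holding a ketone, the ring double bond C6-C8, and two methylene groups linking C8 to the ketone carbon. C6 is bonded directly to the ketone carbon; C8 has one hydrogen. Two bonds form: C7-C6 and O9-C8. C6-C8 drops to a single bond and C7-N4 drops to a double bond. As drawn, no bond breaks outright. Note for later: the changed group sits right on C6, a reacting atom that takes a new bond. Each product is a fused bicycle: a new five-membered ring of C6, C7, N4, O9 and C8 shares C6-C8 with the cyclopentanone ring. C6 is now bonded to four non-hydrogen atoms: its group, the ketone carbon, C7 and C8.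

No lower barrier is named where the two lie within 1.0 kcal/mol; either member's barrier starts from the separated molecules; all barriers here come from one level, B3LYP-D3(BJ)/def2-SVP, in the gas phase; both kinds of energy are asked on one set of geometries, optimised at B3LYP-D3(BJ)/def2-SVP, with the harmonic frequencies from there; a free energy here means 298.15 K and an ideal gas at 1 atm for every molecule; two freely moving molecules have become one body at the saddle point, which trades translation and rotation for vibration, and the free energy counts this trade where the electronic energy does not.

For the methyl member the barrier in electronic energy is 10.6 kcal/mol, for the methoxy member it is 13.0 kcal/mol; the methyl member's is the lower by 2.4 kcal/mol.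

In free energy, the methyl member has a barrier of 23.5 kcal/mol and the methoxy member one of 25.5 kcal/mol: the methyl member has the lower one, by 2.0 kcal/mol.

Between electronic energy and free energy the two barriers move by +12.9 kcal/mol (the methyl member) and +12.5 kcal/mol (the methoxy member); the gap between the two, counted as the methoxy member's barrier less the methyl member's, changes from +2.4 kcal/mol to +2.0 kcal/mol, by 0.4 kcal/mol.

Over 781 counted pairs, made of 884 reactions of this class, 13.0 kcal/mol is the median size of a barrier's move and 0.4 kcal/mol that of a gap's; eight of ten gaps move by 0.8 kcal/mol or less; where the gap is called in electronic energy, in 445 pairs, the order holds in free energy in 367, turns in none and is too close to call in 78; the count holds this pair too.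

For a further pair of this class, the gap in electronic energy carries over to free energy as it is, within 0.8 kcal/mol in eight cases of ten; a single barrier is another matter: its median move, 13.0 kcal/mol, is at least twice the gap's, 0.4 kcal/mol; the 0.8 kcal/mol comes from the spread of the gaps' moves and holds nothing of the error of the harmonic treatment.

Here the gap moves by 0.4 kcal/mol and so lies within the 0.8 kcal/mol that eight of ten keep; the order of the two holds, with the methyl member the lower in electronic energy as in free energy.

How often such an estimate holds was counted on some computed cases of the class; for further cases it may hold less often.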